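Let me read the drawing before anything else. The first molecule is `c1ccc([C:2]#[N+:4][CH2-:3])cc1`. I see a phenyl ring on C2. C2 has a triple bond to N4. N4 bears the formal plus charge. C3 is bonded to N4 as a bare methylene end with the formal minus charge. One end of this molecule carries a ring and the other end carries only hydrogens. The second molecule is `FC(F)(F)OC[C:8]#[CH:1]`. C1 is the alkyne end with its single hydrogen. C8 carries a methylene, and that methylene leads through oxygen to a trifluoromethyl group. I will call that whole arm the side chain.

Now the fork. Each end of the first molecule can reach either end of the alkyne. That gives two pairings and two paths. Each path forms two new carbon-carbon bonds. On the substituted carbon at substituted carbon path, C2-C8 forms and C3-C1 forms. Its product is `FC(F)(F)OC[C:8]1=[CH:1][CH2:3][N:4]=[C:2]1c1ccccc1`. C2 and C8 are ring neighbours there, with the phenyl ring and the side chain on adjacent atoms. On the substituted carbon at unsubstituted carbon path, C2-C1 forms and C3-C8 forms. Its product is `FC(F)(F)OC[C:8]1=[CH:1][C:2](c2ccccc2)=[N:4][CH2:3]1`. Here C1 stands between C2 and C8, and C3 is bonded to C8. Each drawn product holds a ring of five atoms.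

What would a forecaster make of this from the structures alone? The forecaster reasoned that the side chain would polarize the triple bond only weakly. It judged that the electronic argument would carry little weight. The forecaster reasoned that the placing of the two substituents should then decide. On the substituted carbon at unsubstituted carbon path, the two substituents would stand apart in the forming ring. The forecaster argued that the side chain would make C8 slightly electrophilic for C3. The forecaster expected that the substituted carbon at unsubstituted carbon path would have the lower barrier.

The level is ωB97M-V/def2-TZVP//B3LYP-D3(BJ)/def2-SVP in the gas phase and the energies are given in electronic energy, unless something else is named; a barrier is counted from the separated molecules. The blind forecast that the substituted carbon at unsubstituted carbon path would have the lower barrier does not hold: the barrier in electronic energy above the separated molecules at ωB97M-V/def2-TZVP//B3LYP-D3(BJ)/def2-SVP in the gas phase on the substituted carbon at substituted carbon path, 4.5 kcal/mol, and that on the substituted carbon at unsubstituted carbon path, 5.4 kcal/mol, are about the same.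

Now I walk each path to its saddle point. I start with C2 heading for C8 and C3 heading for C1. C3-C1 at the transition state of the substituted carbon at substituted carbon path, 2.41 Å, is shorter than C2-C8, 2.53 Å. Then I take the other pairing, C2 with C1 and C3 with C8. C3-C8 at the transition state of the substituted carbon at unsubstituted carbon path, 2.64 Å, is longer than C2-C1, 2.40 Å.

I set the two saddle points side by side in energy. The barrier in electronic energy above the separated molecules at ωB97M-V/def2-TZVP//B3LYP-D3(BJ)/def2-SVP in the gas phase of the substituted carbon at unsubstituted carbon path and that of the substituted carbon at substituted carbon path lie 0.9 kcal/mol apart, which counts as about the same. I commit here: the substituted carbon at substituted carbon path and the substituted carbon at unsubstituted carbon path lie too close to name a winner.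

Now I ask what sets the two saddle points apart. I need a yardstick for the bonds. Bond orders are Wiberg bond orders in the IAO basis, at B3LYP-D3(BJ)/def2-SVP. Both paths get the same question on progress. The two paths are about the same in the mean share of their change in bond order that the two forming bonds have made and the synchronicity, all at the transition state. The transition state is early in both paths.

I look at the far end of each path, the two drawn products. The reaction energy in electronic energy between the separate, relaxed molecules of the two sides at ωB97M-V/def2-TZVP//B3LYP-D3(BJ)/def2-SVP in the gas phase on the substituted carbon at substituted carbon path, -98.2 kcal/mol, and that on the substituted carbon at unsubstituted carbon path, -99.1 kcal/mol, are about the same.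

One check remains, the barriers from the method used for the geometries. The barrier in electronic energy above the separated molecules at B3LYP-D3(BJ)/def2-SVP in the gas phase on the substituted carbon at substituted carbon path, 1.6 kcal/mol, and that on the substituted carbon at unsubstituted carbon path, 2.2 kcal/mol, are about the same.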